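Let us write the step on the board: `Cl[C:9]([CH:2]=[CH2:8])=[CH2:7].Clc1ccccc1[CH:4]=[O:5]>>Clc1ccccc1[C@H:4]1[CH2:8][CH:2]=[C:9](Cl)[CH2:7][O:5]1`. Two bonds have to be made, C8-C4 and C7-O5, and no bond breaks outright in the drawing. C4-O5 drops to a single bond. C8-C2 drops to a single bond, and so does C9-C7. Meanwhile C2-C9 rises to a double bond.

We follow the atoms along the chain C7, C9, C2, C8 of `[CH2:8]=[CH:2][C:9](=[CH2:7])Cl`, and C4 and O5 of `[O:5]=[CH:4]c1ccccc1Cl` bridge its two ends. The drawn product carries a six-membered ring with one oxygen in it. The chlorine stays on C9, and C4 keeps its chlorophenyl ring.

As drawn, from left to right, this step is a hetero-Diels-Alder reaction of a diene with a heterodienophile.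

At the saddle point the reacting atoms form a ring of six atoms, and the arrangement is endo. That saddle point and the minima on both sides are optimised at B3LYP-D3(BJ)/def2-SVP, and every other level we discuss is a single point on those structures. So we have questions to put. How high is the barrier at the level that found the structures? What does each of the other levels give for the same structures, and how big is each shift?

We need an energy now, and here the level is B3LYP-D3(BJ)/def2-SVP in the gas phase, energies are told in electronic energy and a barrier is measured from the separated molecules, save where something else is named. We begin with the home level, where the calculation gives an 18.9 kcal/mol barrier at B3LYP-D3(BJ)/def2-SVP in the gas phase, in electronic energy, above the separated molecules.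

Next on the board we write a 28.5 kcal/mol barrier at B3LYP/6-31G(d)//B3LYP-D3(BJ)/def2-SVP in the gas phase, in electronic energy, above the separated molecules. Then we add a 22.6 kcal/mol barrier at ωB97X-D/def2-SVP//B3LYP-D3(BJ)/def2-SVP in the gas phase, in electronic energy, above the separated molecules. Beside it we put a 26.1 kcal/mol barrier at ωB97X-D/def2-TZVP//B3LYP-D3(BJ)/def2-SVP in the gas phase, in electronic energy, above the separated molecules. The remaining entry is a 24.4 kcal/mol barrier at ωB97X-D/6-311+G(d,p)//B3LYP-D3(BJ)/def2-SVP in the gas phase, in electronic energy, above the separated molecules.

Now the reaction energies, taken in the same order. The home level opens the column with a reaction energy of -25.5 kcal/mol at B3LYP-D3(BJ)/def2-SVP in the gas phase, in electronic energy, between the separate, relaxed molecules of the two sides. Under it we write a reaction energy of -18.7 kcal/mol at B3LYP/6-31G(d)//B3LYP-D3(BJ)/def2-SVP in the gas phase, in electronic energy, between the separate, relaxed molecules of the two sides. Then comes a reaction energy of -31.5 kcal/mol at ωB97X-D/def2-SVP//B3LYP-D3(BJ)/def2-SVP in the gas phase, in electronic energy, between the separate, relaxed molecules of the two sides. We continue with a reaction energy of -25.7 kcal/mol at ωB97X-D/def2-TZVP//B3LYP-D3(BJ)/def2-SVP in the gas phase, in electronic energy, between the separate, relaxed molecules of the two sides. The column closes with a reaction energy of -26.6 kcal/mol at ωB97X-D/6-311+G(d,p)//B3LYP-D3(BJ)/def2-SVP in the gas phase, in electronic energy, between the separate, relaxed molecules of the two sides.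

With all the barriers written down, we can set each level beside the home level, one entry at a time. Starting at the top of our list, from B3LYP-D3(BJ)/def2-SVP to B3LYP/6-31G(d)//B3LYP-D3(BJ)/def2-SVP the barrier, counted from the separated molecules, rises by 9.6 kcal/mol; both barriers are in electronic energy in the gas phase. Moving to the next entry, from B3LYP-D3(BJ)/def2-SVP to ωB97X-D/def2-SVP//B3LYP-D3(BJ)/def2-SVP the barrier, counted from the separated molecules, rises by 3.7 kcal/mol; both barriers are in electronic energy in the gas phase. For the entry beside it, from B3LYP-D3(BJ)/def2-SVP to ωB97X-D/def2-TZVP//B3LYP-D3(BJ)/def2-SVP the barrier, counted from the separated molecules, rises by 7.2 kcal/mol; both barriers are in electronic energy in the gas phase. And for the closing entry, from B3LYP-D3(BJ)/def2-SVP to ωB97X-D/6-311+G(d,p)//B3LYP-D3(BJ)/def2-SVP the barrier, counted from the separated molecules, rises by 5.5 kcal/mol; both barriers are in electronic energy in the gas phase.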